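`O=[C:4]=[N:5][CH3:3].N[NH2:2]`

The forecaster thought first of a methyl shift: the methyl carbon C3 was expected to leave N5 for the neighbouring carbon C4. The reactants are `O=[C:4]=[N:5][CH3:3]` and `N[NH2:2]`, and the product is `N[NH:2][NH:5][C:4](=O)[CH3:3]`. As drawn, C3-C4 forms and C3-N5 breaks. On the hydrazine side N2-H2 breaks, while N5-N2 forms and N5-H2 forms, and one molecule results.

The forecaster reasoned that the isocyanate is a very stable cumulene and that the nitrene-like fragment it has to become would lie high above it. The forecaster judged that the greater part of the cost would belong to the methyl shift, with C3 bridging N5 and C4 in a three-membered arrangement. The lone pair of hydrazine was expected to help somewhat by donating to N5, but it was thought to be unable to remove the bulk of the cost. From this the forecaster concluded that the barrier would be very high. For the geometry at the transition state, the forecaster expected C3-N5 to be stretched beyond a normal single bond. N2 should be approaching N5 and be only partly bonded to it. The forecaster pictured some bond changes as far along and others as hardly begun, and it reasoned that the overall position would therefore be central.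

The RGD1 data set gives the saddle point and the energies: electronic energies at B3LYP-D3/TZVP in the gas phase, each side as the set optimised it, each molecule on its own. Ours, on the set's geometries, are the bond orders (Wiberg, IAO basis) and the IAO charges, at B3LYP-D3(BJ)/def2-SVP. The set assigned the saddle point to this reaction with a trained classifier, and it reports no path followed from it at a DFT level.

The methyl group is the natural place to begin with the optimised saddle point. The breaking bond there appears as C3-N5 measuring 2.12 Å at the transition state. On this distance, the forecast of 1.95 Å for C3-N5 is 0.17 Å shorter than the calculated value. The bond that takes its place shows up as C3-C4 measuring 1.68 Å, and the bond orders of the pair are given as a bond order of 0.24 for C3-N5 and a bond order of 0.65 for C3-C4. Between N5 and C4 themselves the analysis finds a bond order of 1.64 for N5-C4.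

The next question is how close hydrazine stands to the nitrogen that the methyl group vacates. The saddle point has N5-N2 measuring 2.44 Å. The forecast of 2.00 Å for N5-N2 is 0.44 Å shorter than the calculated value. The bond order analysis assigns this contact a bond order of 0.26 for N5-N2. The hydrogen H2 is described by N2-H2 measuring 1.06 Å and N5-H2 measuring 1.59 Å. In bond orders, the bond order of C3-N5 at the transition state, 0.24, is smaller than that of N2-H2, 0.76, and the bond order of N5-H2 at the transition state, 0.16, is smaller than that of C3-C4, 0.65.

How far has each bond come, as a share of its change between reactant and product? For the methyl group, C3-N5 has made 77% of its change in bond order at the transition state, and C3-C4 has made 66% of its change in bond order. For the hydrazine side, N5-N2 has made 26% of its change in bond order; for the hydrogen, N2-H2 has made 19% of its change in bond order, and N5-H2 has made 18% of its change in bond order. Comparing the two groups of bonds, C3-N5 is further along than N5-N2 at the transition state, and at the transition state, C3-C4 is further along than N2-H2. Over the whole set, the several forming and breaking bonds have made 41% of their change in bond order on average at the transition state. As to where the saddle point stands between the two sides, the blind forecast that the transition state would be central holds: the transition state is central.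

The energies remain. Between the two sides the data set has a reaction energy that comes to 4.8 kcal/mol. For the way back it gives a reverse barrier above the product that comes to 56.1 kcal/mol. In the forward direction the calculation yields a barrier above the separate reactants that comes to 60.9 kcal/mol. For that height, the blind forecast of 90.0 kcal/mol for the barrier lies 29.1 kcal/mol over the calculated value.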